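`COC(=O)c1ccc([C:8]2=[CH:1][O:2][C:4]2(C)C)cc1>>COC(=O)c1ccc([C:8]([CH:1]=[O:2])=[C:4](C)C)cc1`

`CC(=O)O[C:8]1=[CH:1][O:2][C:4]1(C)C>>CC(=O)O[C:8]([CH:1]=[O:2])=[C:4](C)C`

Taken from left to right as drawn, the one reaction is a four-electron ring opening of a 2H-oxete and so is the other.

One group is changed between the two reactions: the substituent on C8 is a para-substituted benzene ring in the 4-(methoxycarbonyl)phenyl member and an acetoxy group in the acetoxy member. On the left-hand side of each reaction stands a four-membered ring of C8, C1, O2 and C4, with C8 and C1 joined by a double bond, O2 as the one ring oxygen, and two methyl groups on C4. On the right-hand side the ring is gone, and an open-chain aldehyde stands in its place, with C1 as the aldehyde carbon and C8 and C4 as the two carbons of an alkene. The same changes apply to both members. O2-C4 breaks. C1-C8 drops to a single bond. O2-C1 rises to a double bond, and C8-C4 rises to a double bond. No bond forms between atoms that were not already joined. On both sides the changed group sits directly on C8, an atom whose bonds change: a ring atom on the left-hand side, and on the right-hand side an alkene carbon that also bears the aldehyde group. In the 4-(methoxycarbonyl)phenyl member a ring carbon of the benzene ring is attached to C8, and the ester group stands para to that attachment. In the acetoxy member an oxygen atom is attached to C8, and that oxygen carries the acetyl unit.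

A reaction energy is, for both members, the difference between the reactant and the product, each at its lowest located minimum, left-hand side subtracted from right-hand side; the four reaction energies are electronic energies, computed for the gas phase; structures are not part of the comparison: reactants and products are those optimised at B3LYP-D3(BJ)/def2-SVP for both levels; a difference of 1.0 kcal/mol or less is too close to call; above that, the lower reaction energy is the more negative or less positive one. Taken at B3LYP/def2-SVP, the reaction energy is -17.1 kcal/mol in the 4-(methoxycarbonyl)phenyl member's case and -27.3 kcal/mol in the acetoxy member's; the two differ by 10.2 kcal/mol, with the acetoxy member the lower. The 4-(methoxycarbonyl)phenyl member has a reaction energy of -18.2 kcal/mol at B3LYP-D3(BJ)/def2-SVP, the acetoxy member one of -27.5 kcal/mol: the acetoxy member is lower in reaction energy by 9.3 kcal/mol. Subtracting the 4-(methoxycarbonyl)phenyl member's reaction energy from the acetoxy member's gives the energy of a formal exchange: the acetoxy member's reaction forwards, the 4-(methoxycarbonyl)phenyl member's backwards. On going from B3LYP/def2-SVP to B3LYP-D3(BJ)/def2-SVP the reaction energy of the 4-(methoxycarbonyl)phenyl member shifts by -1.1 kcal/mol, the one of the acetoxy member by -0.2 kcal/mol: the difference goes from -10.2 kcal/mol to -9.3 kcal/mol, a change of 0.9 kcal/mol. For this class the count runs over 368 pairs, which draw on 264 reactions: the median shift of a reaction energy is 0.6 kcal/mol in size, the median change of a difference 0.3 kcal/mol; eight in ten differences change by 0.6 kcal/mol or less; a lower member can be named at B3LYP/def2-SVP in 310 pairs: at B3LYP-D3(BJ)/def2-SVP the same member is lower in 297, the other in none, and the call is too close in 13; this pair was itself counted. In the case of one more pair from this class, the difference at B3LYP/def2-SVP is kept as the estimate at B3LYP-D3(BJ)/def2-SVP, with 0.6 kcal/mol either way covering eight cases out of ten; the ranking is kept in 297 of 310 ranked pairs; the 0.3 kcal/mol of a difference compares with 0.6 kcal/mol for a reaction energy on its own: at least double; the counts compare one setting with the other and give no verdict on either level. Held against that rule, this pair's difference changes by 0.9 kcal/mol, outside the rule's 0.6 kcal/mol; the acetoxy member stays the lower member, at B3LYP/def2-SVP and at B3LYP-D3(BJ)/def2-SVP.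

How often such an estimate holds was counted on some computed cases of the class; for further cases it may hold less often.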